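This case concerns a single step, `COC(=O)[N-:3][N+:4](C)=[CH2:7].COCC[C:2]#[CH:8]>>COCC[C:2]1=[CH:8][CH2:7][N:4](C)[N:3]1C(=O)OC`. In one partner, N3 carries a negative formal charge and a methoxycarbonyl group, and its neighbour N4 carries a positive formal charge and a methyl group. N4 is double-bonded to C7, a methylene end. In the other partner, the triple bond joins C8, which bears a hydrogen, to C2, which bears a chain ending in a methoxy group. Two bonds form, C7-C8 and N3-C2. C7-N4 drops to a single bond, and C8-C2 is drawn triple on the left and double on the right. The product is a five-membered ring that holds both nitrogens. As drawn, from left to right, this step is a 1,3-dipolar cycloaddition of an azomethine imine to an alkyne.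

Two questions stay open from the drawings alone. How high is the saddle point that joins these two sides? And how far does that figure differ from one level of theory to another? The saddle point and the minima on both sides were optimised at B3LYP-D3(BJ)/def2-SVP, and ωB97X-D/def2-SVP and ωB97X-D/def2-TZVP are single points on those geometries. The level is B3LYP-D3(BJ)/def2-SVP in the gas phase, the energies are given in electronic energy and a barrier is counted from the separated molecules, unless something else is named. What follows concerns these levels and this one saddle point, and it ranks none of them.

Take the functional first, with the basis set kept: set against B3LYP-D3(BJ)/def2-SVP, ωB97X-D/def2-SVP//B3LYP-D3(BJ)/def2-SVP raises the barrier, counted from the separated molecules, by 2.7 kcal/mol; both barriers are in electronic energy in the gas phase. Then the basis set is exchanged as well: set against B3LYP-D3(BJ)/def2-SVP, ωB97X-D/def2-TZVP//B3LYP-D3(BJ)/def2-SVP raises the barrier, counted from the separated molecules, by 7.3 kcal/mol; both barriers are in electronic energy in the gas phase.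

The barriers themselves come in the same order of levels. For the geometry's own level, the calculation finds a barrier of 2.1 kcal/mol in electronic energy above the separated molecules at B3LYP-D3(BJ)/def2-SVP in the gas phase. Next comes a barrier of 4.8 kcal/mol in electronic energy above the separated molecules at ωB97X-D/def2-SVP//B3LYP-D3(BJ)/def2-SVP in the gas phase. The third level gives a barrier of 9.4 kcal/mol in electronic energy above the separated molecules at ωB97X-D/def2-TZVP//B3LYP-D3(BJ)/def2-SVP in the gas phase.

There remains the distance in energy between the two ends of the step. What does each level assign to it? The calculation arrives first at a -68.9 kcal/mol reaction energy in electronic energy between the separate, relaxed molecules of the two sides at B3LYP-D3(BJ)/def2-SVP in the gas phase. Next stands a -75.8 kcal/mol reaction energy in electronic energy between the separate, relaxed molecules of the two sides at ωB97X-D/def2-SVP//B3LYP-D3(BJ)/def2-SVP in the gas phase. The third entry is a -66.1 kcal/mol reaction energy in electronic energy between the separate, relaxed molecules of the two sides at ωB97X-D/def2-TZVP//B3LYP-D3(BJ)/def2-SVP in the gas phase.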